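`C[C@@H:5](c1ccc([N+](=O)[O-])cc1)[CH2:3][O:2][CH:1]=[O:8]>>C[C:5](c1ccc([N+](=O)[O-])cc1)=[CH2:3].[O:2]=[CH:1][OH:8]`

`CCO[C@H:5](C)[CH2:3][O:2][CH:1]=[O:8]>>CCO[C:5](C)=[CH2:3].[O:2]=[CH:1][OH:8]`

Taken from left to right as drawn, each of the two reactions is an ester pyrolysis (syn elimination of an acid from a carboxylic or carbonic ester).

One group separates the two structures: on C5, the 4-nitrophenyl member carries a 4-nitrophenyl ring where the ethoxy member carries an ethoxy group, joined to C5 through its oxygen. In each member the left-hand side is one molecule, an ester of formic acid. There C5 bears H5, a methyl group, the varied group and the methylene carbon C3; C3 is bound to O2, and O2 to the formyl carbon C1, which is doubly bonded to O8. The right-hand side of each member holds two molecules: an alkene, with C5 and C3 as its double-bond carbons, and formic acid, with O2 as its carbonyl oxygen and O8 as its hydroxyl oxygen. The changes between the two sides are the same for both members. The H5-O8 bond is new. The H5-C5 bond and the C3-O2 bond are gone. C5-C3 rises to a double bond, O2-C1 rises to a double bond, and C1-O8 drops to a single bond. On the left-hand side the varied group sits on C5 itself, an atom whose bonds change, with C3 as its neighbour. On the right-hand side it sits on the same carbon, now part of the alkene, and formic acid holds none of it.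

In the solvent model no structure is relaxed again: reactants and products stand as optimised in the gas phase; reaction energies are ranked with their signs, the more negative being the lower, and not ranked at 1.0 kcal/mol or less apart; what is compared throughout is the electronic reaction energy at B3LYP-D3(BJ)/def2-SVP; a reaction energy is, for both members, the difference between the separate, relaxed molecules of the two sides, left-hand side subtracted from right-hand side.

In the gas phase the 4-nitrophenyl member shows a reaction energy of 16.4 kcal/mol, the ethoxy member one of 12.2 kcal/mol: the ethoxy member is lower in reaction energy by 4.2 kcal/mol.

In a conductor-like polarizable continuum model of acetonitrile, 13.9 kcal/mol is computed as the reaction energy of the 4-nitrophenyl member, 9.1 kcal/mol as that of the ethoxy member, so that the ethoxy member lies 4.8 kcal/mol lower.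

Run the ethoxy member's reaction forwards and the 4-nitrophenyl member's backwards, on paper: the energy of that exchange is the ethoxy member's reaction energy less the 4-nitrophenyl member's.

From the gas phase to the conductor-like model of acetonitrile, -2.5 kcal/mol is the shift of the 4-nitrophenyl member's reaction energy and -3.1 kcal/mol that of the ethoxy member's; the difference was -4.2 kcal/mol and becomes -4.8 kcal/mol: a change of 0.6 kcal/mol.

The count for this class covers 204 pairs built from 220 reactions: signs aside, the median is 2.9 kcal/mol for a reaction energy's shift and 0.4 kcal/mol for a difference's change, and 0.7 kcal/mol bounds the change in eight pairs out of ten; a lower member can be named in the gas phase in 128 pairs: in the conductor-like model of acetonitrile the same member is lower in 115, the other in none, and the call is too close in 13; this pair was itself counted for the class.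

For a pair of the class that was not counted, the difference in the conductor-like model of acetonitrile can be put equal to the one in the gas phase, a rule that is off by 0.7 kcal/mol or less eight times out of ten; the lower member stays the lower in 115 of 128 pairs that can be ranked; a difference changes by 0.4 kcal/mol in the median, a reaction energy on its own shifts by 2.9 kcal/mol: at least twice as much; what is measured is the change of medium, not the error of the continuum model.

This pair: a change of 0.6 kcal/mol in the difference, within the 0.7 kcal/mol that covers eight pairs in ten; in the gas phase as in the conductor-like model of acetonitrile, the lower reaction energy belongs to the ethoxy member.

How often such an estimate holds was counted on some computed cases of the class; for further cases it may hold less often.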